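In `C(C)N1CCc2c(C(N)=O)c(NC(=O)N(c3[c:7]scc3C(=O)OC)C[CH:5]=[CH2:1])sc2C1>>C(c1c2N(C(Nc3c(c4c(s3)CN(CC)CC4)C(N)=O)=O)C[CH:5][CH2:1][c:7]2sc1)(=O)OC`, the carbon C7 carries the unpaired electron as drawn and stands in the thiophene ring that bears the ester group. C7 is bonded to the ring sulfur and to the ring carbon that bears a urea nitrogen. The ester group stands on the thiophene carbon next to that nitrogen-bearing carbon. The same nitrogen carries the allyl group, in which C1 is the terminal methylene carbon and C5 the inner alkene carbon. The third substituent on this nitrogen is the urea carbonyl group, whose other nitrogen leads to a second thiophene with a primary amide group, fused to a ring with an ethyl-substituted nitrogen. As drawn, the step is an attack of an aryl radical on an allyl group that makes a six-membered ring. One bond forms, C1-C7, and no bond breaks as drawn. C1-C5 drops to a single bond, and in the product the unpaired electron is drawn on C5. How close are C1 and C7 at the transition state, and how far has C1-C5 stretched there? As a reference, the allyl double bond comes out as C1-C5 at 1.32 Å at the path's reactant end. The two bonds in question appear as C1-C7 at 2.41 Å in the transition state and C1-C5 at 1.34 Å at the transition state. Their counterparts are C1-C7 at 1.50 Å at the path's product end and C1-C5 at 1.49 Å at the end of the path. How high is the barrier, and where does the step end? Energies and geometries rest on OrbMol v2 (a neural network potential). For the energies, counting starts at the starting minimum, with gas-phase electronic energy. The computation gives a barrier of 2.0 kcal/mol. The step comes with a -43.0 kcal/mol reaction energy, from one end of the path to the other. A single starting conformer stands behind the barrier. The potential was fitted to ωB97M-V/def2-TZVPD.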